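In `N#CC[C:2](CC#N)=[S+:7][O-:6].C[C:1]#[C:3]C=O>>C[C:1]1=[C:3](C=O)[C:2](CC#N)(CC#N)[S:7][O:6]1`, the sulfine carbon C2 bears two cyanomethyl groups and a double bond to S7, and S7 bears the oxygen O6; on the alkyne, C1 bears a methyl group and C3 bears the aldehyde group. As drawn, from left to right, this step is a 1,3-dipolar cycloaddition of a sulfine (a thiocarbonyl oxide) to an alkyne. C2-C3 and O6-C1 are the two new bonds, C2-S7 drops to a single bond, and C3-C1 becomes the ring double bond. The product holds a ring of five atoms.

The forecaster reasoned that the aldehyde group activated the alkyne. The forecaster argued that the two cyanomethyl groups would pull electron density out of the dipole and weaken its match with the alkyne. That should cost some energy, but the aldehyde activation should hold the cost in check. For the energy of the reaction, the forecaster reasoned that the alkyne pi bond and the weak carbon-sulfur pi bond were traded for two new sigma bonds. The weak sulfur-oxygen single bond and the quaternary carbon of the product should temper that gain. The step should still run clearly downhill.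

What follows is electronic energy at ωB97M-V/def2-TZVP on geometries from B3LYP-D3(BJ)/def2-SVP in the gas phase wherever nothing else is named, with each barrier counted from the separated molecules. The calculation gives the step an 18.3 kcal/mol barrier in electronic energy above the separated molecules at ωB97M-V/def2-TZVP//B3LYP-D3(BJ)/def2-SVP in the gas phase. The blind forecast of 19.0 kcal/mol for the barrier in electronic energy above the separated molecules at ωB97M-V/def2-TZVP//B3LYP-D3(BJ)/def2-SVP in the gas phase came out 0.7 kcal/mol too high, which counts as a hit.

The vibrational corrections begin with a 19.4 kcal/mol barrier in electronic energy with zero-point energy above the separated molecules at ωB97M-V/def2-TZVP//B3LYP-D3(BJ)/def2-SVP in the gas phase. The next kind of energy brings an 18.6 kcal/mol barrier in enthalpy above the separated molecules at ωB97M-V/def2-TZVP//B3LYP-D3(BJ)/def2-SVP in the gas phase. The harmonic treatment of the free energy yields a 34.6 kcal/mol barrier in free energy (harmonic, 1 atm) above the separated molecules at ωB97M-V/def2-TZVP//B3LYP-D3(BJ)/def2-SVP in the gas phase. Treating the low modes after Grimme yields a 34.1 kcal/mol barrier in free energy (low modes after Grimme, 1 atm) above the separated molecules at ωB97M-V/def2-TZVP//B3LYP-D3(BJ)/def2-SVP in the gas phase. A standard state is the reference concentration at which a free energy is stated; for dissolved species it is a fixed molarity. With that standard state, the harmonic treatment comes to a 32.7 kcal/mol barrier in free energy (harmonic, 1 M) above the separated molecules at ωB97M-V/def2-TZVP//B3LYP-D3(BJ)/def2-SVP in the gas phase. The Grimme treatment comes to a 32.2 kcal/mol barrier in free energy (low modes after Grimme, 1 M) above the separated molecules at ωB97M-V/def2-TZVP//B3LYP-D3(BJ)/def2-SVP in the gas phase.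

A second count of the climb is a 26.9 kcal/mol barrier in electronic energy above the complex of the two partners at ωB97M-V/def2-TZVP//B3LYP-D3(BJ)/def2-SVP in the gas phase. The free-energy count from that zero comes to a 28.4 kcal/mol barrier in free energy (low modes after Grimme, 1 atm) above the complex of the two partners at ωB97M-V/def2-TZVP//B3LYP-D3(BJ)/def2-SVP in the gas phase. Counted from the complex of the two partners the barrier in electronic energy at B3LYP-D3(BJ)/def2-SVP in the gas phase is 13.2 kcal/mol higher than counted from the separated molecules. Keep basis-set superposition in mind: with a double-zeta basis, partners that sit close use each other's basis functions, so the complex and the saddle point both come out a few kcal/mol too low relative to the separated molecules.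

The path ends at the product. The step has a reaction energy of -55.4 kcal/mol in electronic energy between the minima at the two ends of the path at ωB97M-V/def2-TZVP//B3LYP-D3(BJ)/def2-SVP in the gas phase. A second figure is a reaction energy of -62.5 kcal/mol in electronic energy between the minima at the two ends of the path at B3LYP-D3(BJ)/def2-SVP in the gas phase. The last figure is a reaction energy of -64.0 kcal/mol in electronic energy between the separate, relaxed molecules of the two sides at ωB97M-V/def2-TZVP//B3LYP-D3(BJ)/def2-SVP in the gas phase. The blind forecast of -38.0 kcal/mol for the reaction energy in electronic energy between the separate, relaxed molecules of the two sides at ωB97M-V/def2-TZVP//B3LYP-D3(BJ)/def2-SVP in the gas phase came out 26.0 kcal/mol too high.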